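Question: how does `[H]/N=C\C(=O)CC` expel carbon monoxide, in what sequence do its bonds change, and how high does the barrier stand?

Start with what the drawing shows. The labelled reactant is `[H]/N=[CH:1]\[C:3](=[O:8])[CH2:6]C`. C3 is the carbonyl carbon, double-bonded to O8, and it sits between two carbon neighbours. On one side is C1, the imine carbon, which carries a hydrogen and a double bond to nitrogen. On the other side is C6, the methylene carbon of an ethyl group. The products are `[C-:3]#[O+:8]` and `[H]/N=[CH:1]\[CH2:6]C`. To get there, C6-C3 breaks, C3-C1 breaks, and C6-C1 forms. C3 leaves with O8, and the ethyl group ends on the imine carbon. C1, C3 and C6 are the reacting atoms, and at the transition state they make up a ring of three atoms.

From the structures alone, a forecaster expected a very costly thermal extrusion. The forecaster reasoned that ethyl is a poor migrating group, so that the bridged arrangement should be expensive. It thought that the conjugating imine would moderate the cost somewhat. On the sequence, the forecaster pictured the migration as the opening move, with C6 expected to loosen from C3 and slide toward C1. The forecaster argued that C3-C1 carries some conjugation to the imine and should therefore give way at the end. The forecaster concluded that the transition state would be late and product-like, and that a second stage would follow in which C3-C1 finishes breaking.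

Now the path itself, from the reactant end. Two conventions apply throughout: the level is B3LYP-D3(BJ)/def2-SVP in the gas phase and the energies are given in electronic energy, unless something else is named; a barrier is counted from the minimum at the reactant end of the path, and the bond orders are of Wiberg's kind, in the IAO basis. Look at the three carbon-carbon distances where the stretch opens: at 1% of the stretch of the path in which the bonds change the electronic energy at B3LYP-D3(BJ)/def2-SVP in the gas phase is 26.9 kcal/mol above the minimum at the reactant end of the path, with C6-C1 at 2.29 Å (bond order 0.04), C6-C3 at 1.66 Å (0.86), C3-C1 at 1.49 Å (0.97).

Where along this stretch does the saddle point stand? In the calculation the transition state lies at 41% of the stretch of the path in which the bonds change. On its position, the blind forecast that the transition state would be late does not hold: judged by how far the bond changes have come, the transition state is early.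

Next comes the height of that saddle point. The path tops out with a 76.7 kcal/mol barrier in electronic energy above the minimum at the reactant end of the path at B3LYP-D3(BJ)/def2-SVP in the gas phase. A single-point energy on the same geometry yields a 78.1 kcal/mol barrier in electronic energy above the minimum at the reactant end of the path at ωB97M-V/def2-TZVP//B3LYP-D3(BJ)/def2-SVP in the gas phase. The blind forecast of 65.0 kcal/mol for the barrier in electronic energy above the minimum at the reactant end of the path at B3LYP-D3(BJ)/def2-SVP in the gas phase came out 11.7 kcal/mol too low.

Which of the two breaking bonds goes before the other? Each bond has a marker for its progress: C6-C3 reaches half of its change at 29% of the stretch of the path in which the bonds change, and C3-C1 reaches half of its change at 74% of that stretch. As to the sequence, the blind forecast that C6-C3 would change before C3-C1 along the path holds: along the path C6-C3 changes before C3-C1. For the new bond to the imine carbon, C6-C1 reaches half of its change at 46% of the stretch of the path in which the bonds change, and along the path C6-C1 changes before C3-C1.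

Does the path pause between these events? Concerning its shape, the blind forecast that the path would run in two stages does not hold: the path has a single stage.

What remains is to see where the departing carbon monoxide and the new imine stand at the close of the stretch, and there the same three distances are the thing to inspect: at 99% of the stretch of the path in which the bonds change the electronic energy at B3LYP-D3(BJ)/def2-SVP in the gas phase is 23.7 kcal/mol above the minimum at the reactant end of the path, with C6-C1 at 1.53 Å (bond order 0.99), C6-C3 at 2.66 Å (0.01), C3-C1 at 2.24 Å (0.12).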